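`Cl[C:4]([CH:3]=[CH2:7])=[CH2:8].C/[N:2]=[CH:9]/c1ccncc1`

Let us start at the board with what sits where. Chlorine stands on C4, and C4 carries the methylene end C8 on one side and C3 on the other, with C3 joined to the methylene end C7. In the other partner, the nitrogen N2 carries a methyl group, and its doubly bonded carbon C9 carries a hydrogen and a pyridine ring.

Here is the step as drawn: `Cl[C:4]([CH:3]=[CH2:7])=[CH2:8].C/[N:2]=[CH:9]/c1ccncc1>>C[N:2]1[CH2:7][CH:3]=[C:4](Cl)[CH2:8][C@@H:9]1c1ccncc1`.

As drawn, from left to right, this step is a hetero-Diels-Alder reaction of a diene with a heterodienophile.

We draw C8-C9 and C7-N2 as the two bonds that form, and the product has a six-membered ring. On paper, C4-C3 rises to a double bond, while C8-C4 drops to a single bond. C3-C7 drops to a single bond, and C9-N2 drops to a single bond as well.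

What could one say from the structures alone? The forecaster reasoned that the imine would be a poor partner, because it mistakenly thought the carbon-nitrogen double bond unactivated by any conjugating acceptor, though the pyridine ring on C9 is a mild one. It expected the nitrogen lone pair to add repulsion at the forming C7-N2 bond. The forecaster thought the pyridine ring mildly withdrawing, and it reasoned that this would help the imine somewhat. The chlorine was thought to leave the reactivity of the diene almost unchanged. For the energy of the whole step, the forecaster reasoned that exchanging two pi bonds for two sigma bonds should release energy. It expected less release than in an all-carbon case, since it thought the carbon-nitrogen pi bond strong and expected the imine to give up its conjugation with the pyridine ring.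

We need a number now. Unless something else is named, an energy here is an electronic energy at ωB97M-V/def2-TZVP on geometries from B3LYP-D3(BJ)/def2-SVP in the gas phase and a barrier is counted from the separated molecules. The path computed for this step runs through the endo saddle point.

For this pair the calculation gives a barrier of 23.0 kcal/mol at ωB97M-V/def2-TZVP//B3LYP-D3(BJ)/def2-SVP in the gas phase, in electronic energy, above the separated molecules.

The blind forecast of 28.0 kcal/mol for the barrier in electronic energy above the separated molecules at ωB97M-V/def2-TZVP//B3LYP-D3(BJ)/def2-SVP in the gas phase lies 5.0 kcal/mol over the calculated value.

Now we walk through the kinds of energy. With zero-point energy we reach a barrier of 24.7 kcal/mol at ωB97M-V/def2-TZVP//B3LYP-D3(BJ)/def2-SVP in the gas phase, in electronic energy with zero-point energy, above the separated molecules. With enthalpy we stand at a barrier of 23.9 kcal/mol at ωB97M-V/def2-TZVP//B3LYP-D3(BJ)/def2-SVP in the gas phase, in enthalpy, above the separated molecules.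

The free energy of activation is the free-energy gap between the transition state and its starting point, the quantity that enters a rate expression. The harmonic treatment brings us to a barrier of 38.6 kcal/mol at ωB97M-V/def2-TZVP//B3LYP-D3(BJ)/def2-SVP in the gas phase, in free energy (harmonic, 1 atm), above the separated molecules. Changing the treatment of the low modes leaves us with a barrier of 39.1 kcal/mol at ωB97M-V/def2-TZVP//B3LYP-D3(BJ)/def2-SVP in the gas phase, in free energy (low modes after Grimme, 1 atm), above the separated molecules. Changing the standard state as well, we arrive at a barrier of 37.2 kcal/mol at ωB97M-V/def2-TZVP//B3LYP-D3(BJ)/def2-SVP in the gas phase, in free energy (low modes after Grimme, 1 M), above the separated molecules.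

Every count so far starts from the separated molecules. The complex of the two partners is the other zero, and there we find a barrier of 26.1 kcal/mol at ωB97M-V/def2-TZVP//B3LYP-D3(BJ)/def2-SVP in the gas phase, in electronic energy, above the complex of the two partners. For the free energy with the low modes treated, that zero gives a barrier of 29.2 kcal/mol at ωB97M-V/def2-TZVP//B3LYP-D3(BJ)/def2-SVP in the gas phase, in free energy (low modes after Grimme, 1 atm), above the complex of the two partners.

How far apart do the two zeros lie? Counted from the complex of the two partners the barrier in electronic energy at B3LYP-D3(BJ)/def2-SVP in the gas phase is 4.9 kcal/mol higher than counted from the separated molecules. Keep basis-set superposition in mind: with a double-zeta basis, partners that sit close use each other's basis functions, so the complex and the saddle point both come out a few kcal/mol too low relative to the separated molecules.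

Now to where the step leads. The step shows a -33.0 kcal/mol reaction energy at ωB97M-V/def2-TZVP//B3LYP-D3(BJ)/def2-SVP in the gas phase, in electronic energy, between the separate, relaxed molecules of the two sides.

As for the energy of the whole step, the blind forecast of -21.0 kcal/mol for the reaction energy in electronic energy between the separate, relaxed molecules of the two sides at ωB97M-V/def2-TZVP//B3LYP-D3(BJ)/def2-SVP in the gas phase lies 12.0 kcal/mol over the calculated value.

The path shows a -24.9 kcal/mol reaction energy at ωB97M-V/def2-TZVP//B3LYP-D3(BJ)/def2-SVP in the gas phase, in electronic energy, between the minima at the two ends of the path.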